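`CC(C)(C)[CH2:2][CH2:7][O:5][C:3](C(F)(F)F)=[O:9]>>CC(C)(C)[CH:2]=[CH2:7].FC(F)(F)[C:3](=[O:5])[OH:9]`

`CC(=O)O[CH2:2][CH2:7][O:5][C:3](C(F)(F)F)=[O:9]>>CC(=O)O[CH:2]=[CH2:7].FC(F)(F)[C:3](=[O:5])[OH:9]`

As drawn, from left to right, either reaction is an ester pyrolysis (syn elimination of an acid from a carboxylic or carbonic ester).

A single group separates the two esters: where the 3,3-dimethylbutyl member carries a tert-butyl group on C2, the 2-acetoxyethyl member carries an acetoxy group, joined to C2 through its oxygen. The rest of the drawing is common to both. Each reactant is a trifluoroacetate ester of a primary alcohol: C7 is a methylene carbon bound to the ester oxygen O5, O5 is bound to the carbonyl carbon C3, and C3 bears the trifluoromethyl group and the carbonyl oxygen O9. C2 is the adjacent methylene carbon, joined to C7, and H2 is one of its hydrogens. In both reactions H2-C2 breaks, H2-O9 forms and C7-O5 breaks. C2-C7 rises to a double bond, O5-C3 rises to a double bond and C3-O9 drops to a single bond. At the transition state the reacting atoms C2, C7, O5, C3, O9 and H2 form a ring of six atoms. The changed group stands directly on C2, one of these reacting atoms. One product is common to both reactions: trifluoroacetic acid, in which O9 carries the former H2 and O5 is the carbonyl oxygen. The other is a terminal alkene with the tert-butyl group on C2 for the 3,3-dimethylbutyl member, and vinyl acetate for the 2-acetoxyethyl member.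

No structure is optimised anew for the other kind of energy: geometries and harmonic frequencies are those of B3LYP-D3(BJ)/def2-SVP; for either member a barrier is the height above the reactant at its lowest located minimum; the level and the medium stay the same throughout: B3LYP-D3(BJ)/def2-SVP, in the gas phase; a gap is called only where it is larger than 1.0 kcal/mol; for the free energies every molecule counts as an ideal gas at 1 atm and 298.15 K.

The 3,3-dimethylbutyl member comes to a barrier of 46.7 kcal/mol in electronic energy, the 2-acetoxyethyl member to one of 51.9 kcal/mol; the 3,3-dimethylbutyl member's is the lower by 5.2 kcal/mol.

The barriers in free energy are 41.7 kcal/mol for the 3,3-dimethylbutyl member and 45.7 kcal/mol for the 2-acetoxyethyl member; between the two lies a gap of 4.0 kcal/mol, the 3,3-dimethylbutyl member being the lower.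

With the change of the kind of energy the 3,3-dimethylbutyl member's barrier moves by -5.0 kcal/mol and the 2-acetoxyethyl member's by -6.2 kcal/mol; the 2-acetoxyethyl member's barrier less the 3,3-dimethylbutyl member's makes a gap of +5.2 kcal/mol before the change and of +4.0 kcal/mol after, a move of 1.2 kcal/mol.

Taking the counted pairs of the class together, 157 pairs of 169 reactions, the sizes of the moves have these medians: 4.9 kcal/mol for a barrier, 0.4 kcal/mol for a gap; for eight of ten gaps the move is 1.1 kcal/mol or less; 105 of the pairs have a gap that is called in electronic energy: in free energy the order is kept in 98 of these, turned round in none and too close to call in 7; the count takes in this pair too.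

When a further pair of the class is taken up, the gap in free energy is usually found within 1.1 kcal/mol of the gap in electronic energy; a barrier by itself moves by 4.9 kcal/mol in the median, at least twice as far as a gap (0.4 kcal/mol); the 1.1 kcal/mol comes from the spread of the gaps' moves and says nothing of the error of the harmonic treatment.

This pair's gap moves by 1.2 kcal/mol, beyond the allowance of 1.1 kcal/mol; and the order stands: the lower barrier is the 3,3-dimethylbutyl member's in electronic energy and in free energy.

How often such an estimate holds was counted on some computed cases of the class; for further cases it may hold less often.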